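On the left of `[CH2:9]=[S+:5][O-:3].c1coc(C[C:6]#[CH:8])n1>>c1coc(C[C:6]2=[CH:8][O:3][S:5][CH2:9]2)n1`, one partner has S5 at its centre, with a formal positive charge; S5 is bonded to C9, a methylene end, and to O3, which carries a formal negative charge. In the alkyne, C6-C8 is a terminal triple bond: C8 bears one hydrogen, and C6 bears a methylene group that links it to the oxazole ring, at the carbon between that ring's oxygen and nitrogen. The product on the right holds a five-membered ring, and the oxazole ring and its methylene link stay as drawn. Two new bonds form, C9-C6 and O3-C8, so C8, the carbon with the hydrogen, ends up on oxygen, and C6, the carbon with the side chain, ends up on the methylene end. C9-S5 drops to a single bond, and C6-C8 ends as a double bond.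

The step drawn here, read from left to right, is a 1,3-dipolar cycloaddition of a sulfine (a thiocarbonyl oxide) to an alkyne.

How high is the barrier of this step? Which number is meant when someone says "the barrier", and what does that number become when the kind of energy, the level or the medium is exchanged?

As a convention for what comes next, unless something else is named, barriers are counted from the separated molecules and given in electronic energy, in the gas phase, at ωB97M-V/def2-TZVP//B3LYP-D3(BJ)/def2-SVP. For this saddle point the calculation finds a barrier that comes to 22.1 kcal/mol above the separated molecules, in electronic energy at ωB97M-V/def2-TZVP//B3LYP-D3(BJ)/def2-SVP in the gas phase.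

Zero-point energy is the vibrational energy that a molecule retains even in its lowest vibrational state. Counting it, the same saddle point has a barrier that comes to 23.6 kcal/mol above the separated molecules, in electronic energy with zero-point energy at ωB97M-V/def2-TZVP//B3LYP-D3(BJ)/def2-SVP in the gas phase. A parallel comparison exists at the level of the geometry: at B3LYP-D3(BJ)/def2-SVP in the gas phase, electronic energy with zero-point energy in place of electronic energy raises the barrier, counted from the separated molecules, by 1.5 kcal/mol. Enthalpy is the next kind, and the saddle point has a barrier that comes to 22.9 kcal/mol above the separated molecules, in enthalpy at ωB97M-V/def2-TZVP//B3LYP-D3(BJ)/def2-SVP in the gas phase. Beside that stands a second comparison: at B3LYP-D3(BJ)/def2-SVP in the gas phase, enthalpy in place of electronic energy moves the barrier, counted from the separated molecules, by 0.8 kcal/mol: the two values count as about the same.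

Free energy comes in four forms here, which differ in the treatment of the low modes and in the standard state. The calculation opens with a barrier that comes to 35.8 kcal/mol above the separated molecules, in free energy (harmonic, 1 atm) at ωB97M-V/def2-TZVP//B3LYP-D3(BJ)/def2-SVP in the gas phase. The other standard state gives a barrier that comes to 33.9 kcal/mol above the separated molecules, in free energy (harmonic, 1 M) at ωB97M-V/def2-TZVP//B3LYP-D3(BJ)/def2-SVP in the gas phase. With the low modes treated separately, the figures are a barrier that comes to 36.4 kcal/mol above the separated molecules, in free energy (low modes after Grimme, 1 atm) at ωB97M-V/def2-TZVP//B3LYP-D3(BJ)/def2-SVP in the gas phase and a barrier that comes to 34.5 kcal/mol above the separated molecules, in free energy (low modes after Grimme, 1 M) at ωB97M-V/def2-TZVP//B3LYP-D3(BJ)/def2-SVP in the gas phase.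

Next the geometries are held and only the level of the energy is exchanged: with the saddle point and the minima on both sides kept as optimised at B3LYP-D3(BJ)/def2-SVP, the barrier in electronic energy above the separated molecules in the gas phase comes to 11.4 kcal/mol at B3LYP-D3(BJ)/def2-SVP, 11.1 kcal/mol at B3LYP-D3(BJ)/6-31G(d), 19.1 kcal/mol at B3LYP-D3(BJ)/def2-TZVP, 18.4 kcal/mol at ωB97X-D/6-311+G(d,p) and 22.1 kcal/mol at ωB97M-V/def2-TZVP. Three of these can be set against the level of the geometry itself. To begin with, from B3LYP-D3(BJ)/def2-SVP to B3LYP-D3(BJ)/6-31G(d)//B3LYP-D3(BJ)/def2-SVP the barrier, counted from the separated molecules, moves by 0.3 kcal/mol: the two values count as about the same; both barriers are in electronic energy in the gas phase. Next, from B3LYP-D3(BJ)/def2-SVP to B3LYP-D3(BJ)/def2-TZVP//B3LYP-D3(BJ)/def2-SVP the barrier, counted from the separated molecules, rises by 7.7 kcal/mol; both barriers are in electronic energy in the gas phase. Then, from B3LYP-D3(BJ)/def2-SVP to ωB97X-D/6-311+G(d,p)//B3LYP-D3(BJ)/def2-SVP the barrier, counted from the separated molecules, rises by 7.0 kcal/mol; both barriers are in electronic energy in the gas phase.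

The last thing to vary here is the medium, with two solvents and two continuum treatments of each. At B3LYP-D3(BJ)/def2-SVP, in electronic energy, a conductor-like polarizable continuum model of acetonitrile in place of the gas phase raises the barrier, counted from the separated molecules, by 3.4 kcal/mol. Within the same solvent, at B3LYP-D3(BJ)/def2-SVP, in electronic energy, the SMD (solvation model based on density) continuum model of acetonitrile in place of the gas phase raises the barrier, counted from the separated molecules, by 2.1 kcal/mol. With the second solvent, at B3LYP-D3(BJ)/def2-SVP, in electronic energy, a conductor-like polarizable continuum model of toluene in place of the gas phase raises the barrier, counted from the separated molecules, by 1.8 kcal/mol. And for that solvent, at B3LYP-D3(BJ)/def2-SVP, in electronic energy, the SMD (solvation model based on density) continuum model of toluene in place of the gas phase moves the barrier, counted from the separated molecules, by 0.7 kcal/mol: the two values count as about the same.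

Where does the step lead? The path shows a reaction energy that comes to -59.5 kcal/mol between the minima at the two ends of the path, in electronic energy at B3LYP-D3(BJ)/def2-SVP in the gas phase. The step ends with a reaction energy that comes to -48.1 kcal/mol between the minima at the two ends of the path, in electronic energy at ωB97M-V/def2-TZVP//B3LYP-D3(BJ)/def2-SVP in the gas phase.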